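How high is the barrier in `[c:7]1(OC)c2N(CCCN3CCN(c4cccc(c4)Cl)CC3)C(=O)CCc2c[cH:2][cH:8]1.[CH3:4]>>N1(CCCN2C3C(CCC2=O)=C[CH:2][C@H:8]([C:7]=3OC)[CH3:4])CCN(CC1)c1cccc(Cl)c1`, and how long is C8-C4 in the transition state?

The forecaster thought of a new carbon-carbon bond that would more than repay what the ring gives up. It reasoned that C8 would become tetrahedral and that the unpaired electron would spread over C2, C7 and the ring carbon para to C8. The forecaster expected help from the oxygen on C7 and slight help from the alkyl group on that para carbon, so this adduct should be a little better stabilized than the parent ring radical. The forecaster reasoned that the methoxy group and the amide nitrogen would enrich the ring, but that this should give no large polar acceleration with a nearly neutral methyl radical. The forecaster assumed addition of methyl to a plain benzene ring as its yardstick. The stabilized adduct and dispersion attraction to the large substrate should bring the barrier slightly below that yardstick, while the neighbouring methoxy group should give a little of that back. The forecaster expected an early, reactant-like transition state, and that should leave the forming bond C8-C4 long.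

Now to the calculation, one number at a time. As drawn, the step is an attack of a small carbon radical on a ring carbon of a six-membered aromatic ring. In the six-membered ring, C8 sits between C2 and C7, and C7 bears the methoxy group.

For the energies, values are gas-phase electronic energy, measured from the separate molecules. The origin of the coordinates and energies is OrbMol v2 (a neural network potential). For this addition the computation shows a barrier that comes to 8.8 kcal/mol. The blind forecast of 7.0 kcal/mol for the barrier proved 1.8 kcal/mol too low. The whole step has a reaction energy that comes to -15.8 kcal/mol between the isolated, relaxed molecules of the two sides. The path began from a single initial conformer.

Next, look at the ring bonds on either side of the attacked carbon. In the drawn product C8-C2 and C7-C8 drop to single bonds. The substrate has C8-C2 measuring 1.39 Å at the reactant end of the path and a C7-C8 distance of 1.39 Å at the reactant end. The saddle point has a C8-C2 separation of 1.41 Å in the transition structure and a C7-C8 distance of 1.42 Å at the transition state. The product has a C8-C2 distance of 1.50 Å at the path's end and a C7-C8 distance of 1.50 Å at the product end.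

That leaves the new bond, the second part of your question. The product has a C8-C4 separation of 1.55 Å at the end of the path. The computed saddle point shows C8-C4 of length 2.16 Å at the saddle. The guess of 2.30 Å for C8-C4 turned out 0.14 Å too long. The potential imitates ωB97M-V in def2-TZVPD. The energy of the separated reactants was raised by four tenths of a kcal/mol, a correction fitted to DFT on steps of this kind.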